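At the reactant end of the path, before any bond has started to change, the molecule is a single closed ring, `COC[C:8]1=[C:2](C)[O:4][C:3](=[O:7])[C:6]1=[O:10]`. The reaction as drawn is `COC[C:8]1=[C:2](C)[O:4][C:3](=[O:7])[C:6]1=[O:10]>>COC[C:8]([C:2](C)=[O:4])=[C:6]=[O:10].[C-:3]#[O+:7]`. As drawn, from left to right, this step is a loss of carbon monoxide from a furan-2,3-dione to an alpha-oxoketene.

The ring of the reactant has five members, four carbons and one oxygen. Going round it from the ring oxygen, O4 is bonded to C2 and to C3. C3 carries O7 as a carbonyl oxygen, and with O4 it makes up an ester group inside the ring. The next ring atom, C6, carries O10 as a ketone carbonyl, so C3 and C6 are two adjacent carbonyl carbons. C6 is bonded to C8, and C8 is joined to C2 by the double bond of the ring, which closes the circuit back to O4. Beyond the ring, C2 bears a methyl group, and C8 bears a methoxymethyl group: a methylene carbon attached to C8, then an ether oxygen, then a methyl group. C3 and C6 carry nothing besides their ring neighbours and their carbonyl oxygens, and none of the ring carbons bears a hydrogen.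

Two bonds break, O4-C3 and C3-C6, and the drawn structures show no new bond between atoms that were unconnected. These two are the ring bonds at C3, so C3 departs with O7 and the ring opens. One molecule gives two. C3-O7, a double bond in the reactant, is the triple bond of carbon monoxide in the product. The remaining four ring atoms form an open chain running C6, C8, C2, O4. Along this chain the bonding shifts: O4-C2 rises to a double bond, C8-C2 drops to a single bond, and C6-C8 rises to a double bond. O4 thus ends as the carbonyl oxygen of an acetyl group built on C2 and its methyl group. C8, C6 and O10 make up the ketene unit, and C8 holds the acetyl group and the methoxymethyl group as its two substituents.

Counted from the minimum at the reactant end of the path, the energies are electronic, at B3LYP-D3(BJ)/def2-SVP in the gas phase; how far a bond has come is measured by the share made of its change in Wiberg bond order from end to end of the path. This step's barrier is 29.4 kcal/mol and its reaction energy +19.6 kcal/mol. The saddle point has O4-C3 at 2.09 Å (bond order 0.24) and C3-C6 at 2.11 Å (bond order 0.34). 69%: so far, on the mean, the two breaking bonds have come at the saddle point; over 158 steps of the class, computed alike, the median is 69%, and the middle eight tenths run from 65% to 74%: this step lies inside that span. These steps split at their median reaction energy, +18.8 kcal/mol: the less uphill half has its saddle points at a median of 67%, the other half at 72%: in this class the bonds have come less far at the saddle points of the less uphill steps; this step is of the more uphill half. Beside two other classes computed alike, from the most downhill on, each with its median reaction energy and the median of how far the bonds have come at its saddle points: 120 steps of the kind an epoxidation of an alkene by a peracid (the Prilezhaev reaction): -52.6 kcal/mol, 28%; 120 steps of the kind a propargyl Claisen-type [3,3]-sigmatropic rearrangement to an allene: -24.9 kcal/mol, 38%; this step's own class, 158 steps: +18.8 kcal/mol, 69%. In 78 of every 100 steps of this step's class the bond that stands in O4-C3's place is further along at the saddle point than the one in C3-C6's, in 0 the other way round; in 22 the two are level or no call can be made; in this step O4-C3 is the further along. On a next step of this step's class allow for 5 points to either side of the class's median: eight of ten or more of its steps lie within that; less far the less uphill that next step is.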